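`C/[CH:7]=[N+:5](/C)[O-:8].C[C:4](C1OCCO1)=[CH2:2]`

The question: how far does the barrier of the step drawn below differ from level to level when one set of geometries is kept?

The bonds change in a ring of five reacting atoms at the saddle point, C7, N5, O8, C4 and C2, and the step is `C/[CH:7]=[N+:5](/C)[O-:8].C[C:4](C1OCCO1)=[CH2:2]>>C[C@H:7]1[N:5](C)[O:8][C@:4](C)(C2OCCO2)[CH2:2]1`. The step drawn here, read from left to right, is a 1,3-dipolar cycloaddition of a nitrone to an alkene. On the left, C7 carries a methyl group and a hydrogen and is double-bonded to N5, which carries a second methyl group and a formal positive charge; O8, attached to N5, carries the formal negative charge. In the partner, C2 is a methylene end, double-bonded to C4, and C4 bears a methyl group and a five-membered ring with two oxygen atoms. Two new bonds form, C7-C2 and O8-C4. C7-N5 drops to a single bond, and C2-C4 drops to a single bond. Both formal charges are gone on the right. The saddle point has the exo shape.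

The saddle point and the minima on both sides were optimised at B3LYP-D3(BJ)/def2-SVP, and every other level in this answer is a single point on those geometries. Three things are open. What does each of the other levels do to the barrier? How high is the barrier at each level? What reaction energy does each level give? The level is B3LYP-D3(BJ)/def2-SVP in the gas phase, the energies are given in electronic energy and a barrier is counted from the separated molecules, unless something else is named.

The shifts come before the barriers, taken one functional after another and one basis set after another. To begin, going from B3LYP-D3(BJ)/def2-SVP to B3LYP/6-31G(d)//B3LYP-D3(BJ)/def2-SVP, in electronic energy in the gas phase, raises the barrier, counted from the separated molecules, by 9.8 kcal/mol. Next in line, going from B3LYP-D3(BJ)/def2-SVP to M06-2X/6-31G(d)//B3LYP-D3(BJ)/def2-SVP, in electronic energy in the gas phase, raises the barrier, counted from the separated molecules, by 2.1 kcal/mol. Third, under the name of that same functional and with another basis set, going from B3LYP-D3(BJ)/def2-SVP to M06-2X/def2-TZVP//B3LYP-D3(BJ)/def2-SVP, in electronic energy in the gas phase, raises the barrier, counted from the separated molecules, by 8.3 kcal/mol. Fourth, going from B3LYP-D3(BJ)/def2-SVP to PBE0-D3(BJ)/def2-SVP//B3LYP-D3(BJ)/def2-SVP, in electronic energy in the gas phase, moves the barrier, counted from the separated molecules, by 0.8 kcal/mol: the two values count as about the same. Fifth and last, going from B3LYP-D3(BJ)/def2-SVP to ωB97M-V/def2-TZVP//B3LYP-D3(BJ)/def2-SVP, in electronic energy in the gas phase, raises the barrier, counted from the separated molecules, by 7.0 kcal/mol.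

With the shifts told, how high does the barrier stand at each level? On the geometries optimised at B3LYP-D3(BJ)/def2-SVP, the saddle point's and those of the minima on both sides, the barrier in electronic energy above the separated molecules in the gas phase comes to 5.8 kcal/mol at B3LYP-D3(BJ)/def2-SVP, 15.6 kcal/mol at B3LYP/6-31G(d), 7.9 kcal/mol at M06-2X/6-31G(d), 14.1 kcal/mol at M06-2X/def2-TZVP, 5.0 kcal/mol at PBE0-D3(BJ)/def2-SVP and 12.8 kcal/mol at ωB97M-V/def2-TZVP.

Now the other end of the path, the product side, in the same order of levels. The series starts with a reaction energy of -33.8 kcal/mol between the separate, relaxed molecules of the two sides, in electronic energy at B3LYP-D3(BJ)/def2-SVP in the gas phase. The next two entries are a reaction energy of -26.6 kcal/mol between the separate, relaxed molecules of the two sides, in electronic energy at B3LYP/6-31G(d)//B3LYP-D3(BJ)/def2-SVP in the gas phase and a reaction energy of -43.6 kcal/mol between the separate, relaxed molecules of the two sides, in electronic energy at M06-2X/6-31G(d)//B3LYP-D3(BJ)/def2-SVP in the gas phase. Then come a reaction energy of -34.9 kcal/mol between the separate, relaxed molecules of the two sides, in electronic energy at M06-2X/def2-TZVP//B3LYP-D3(BJ)/def2-SVP in the gas phase and a reaction energy of -40.3 kcal/mol between the separate, relaxed molecules of the two sides, in electronic energy at PBE0-D3(BJ)/def2-SVP//B3LYP-D3(BJ)/def2-SVP in the gas phase. The series ends with a reaction energy of -36.9 kcal/mol between the separate, relaxed molecules of the two sides, in electronic energy at ωB97M-V/def2-TZVP//B3LYP-D3(BJ)/def2-SVP in the gas phase.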